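`[CH2:7]=[S+:9][O-:2].C[C:4](C)=[CH:3]C(F)(F)F>>C[C:4]1(C)[O:2][S:9][CH2:7][C@@H:3]1C(F)(F)F`

`[CH2:7]=[S+:9][O-:2].C[C:4](C)=[CH:3]C=O>>C[C:4]1(C)[O:2][S:9][CH2:7][C@H:3]1C=O`

Read from left to right, both reactions drawn here are of one class: each is a 1,3-dipolar cycloaddition of a sulfine (a thiocarbonyl oxide) to an alkene.

Same in both: the sulfine, with its methylene carbon C7, its middle sulfur S9 and its terminal oxygen O2, drawn with a positive charge on S9 and a negative one on O2. Same too: the alkene core, where C4 carries two methyl groups, C3 carries one hydrogen, and the two are joined by a double bond. For the trifluoromethyl member and the formyl member alike, two new bonds appear: C7-C3 forms and O2-C4 forms. C7-S9 drops to a single bond, and C3-C4 drops to a single bond. No bond breaks in the drawing; S9 stays attached to both C7 and O2. One group differs, the substituent on C3: a trifluoromethyl group in the trifluoromethyl member, a formyl group in the formyl member. It sits directly on C3, one of the two alkene carbons that take a new bond. The group itself stays intact in the drawing. Each product is a neutral, saturated five-membered ring running C4, O2, S9, C7, C3 and back to C4, with oxygen and sulfur adjacent. The methyl groups stay on C4, and C3, now a stereocentre, keeps the varied group outside the ring.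

Every barrier below is an electronic energy in the gas phase; which barrier is the lower is said only for gaps over 1.0 kcal/mol; the zero of both barriers is the separated molecules; both levels use one set of geometries, optimised at B3LYP-D3(BJ)/def2-SVP.

The trifluoromethyl member comes to a barrier of 5.7 kcal/mol at B3LYP-D3(BJ)/def2-SVP, the formyl member to one of 7.4 kcal/mol; the trifluoromethyl member's is the lower by 1.7 kcal/mol.

The trifluoromethyl member's barrier stands at 15.0 kcal/mol and the formyl member's at 14.1 kcal/mol at B3LYP-D3(BJ)/def2-TZVP; with 0.9 kcal/mol between the two, the barriers are too close to call.

Between B3LYP-D3(BJ)/def2-SVP and B3LYP-D3(BJ)/def2-TZVP the two barriers move by +9.3 kcal/mol (the trifluoromethyl member) and +6.7 kcal/mol (the formyl member); the formyl member's barrier less the trifluoromethyl member's makes a gap of +1.7 kcal/mol before the change and of -0.9 kcal/mol after, a move of 2.6 kcal/mol.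

Over 436 counted pairs, made of 356 reactions of this class, a single barrier moves by a median of 9.1 kcal/mol, the gap of a pair by a median of 0.9 kcal/mol, signs left aside; eight of ten gaps stay within 1.5 kcal/mol; where the gap is called at B3LYP-D3(BJ)/def2-SVP, in 297 pairs, the order holds at B3LYP-D3(BJ)/def2-TZVP in 243, turns in none and is too close to call in 54; this pair is among those counted.

When a further pair of the class is taken up, the gap at B3LYP-D3(BJ)/def2-SVP stands for the gap at B3LYP-D3(BJ)/def2-TZVP, give or take 1.5 kcal/mol in eight cases of ten; the barriers themselves move at least twice as far: 9.1 kcal/mol in the median against 0.9 kcal/mol; these numbers are on the change of level alone, not on how true either level is.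

This pair's gap moves by 2.6 kcal/mol, beyond the allowance of 1.5 kcal/mol; and the order that is called at B3LYP-D3(BJ)/def2-SVP cannot be called at B3LYP-D3(BJ)/def2-TZVP.

How often such an estimate holds was counted on some computed cases of the class; for further cases it may hold less often.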